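Look first at what sits on the reacting atoms in `CC(=O)/[CH:6]=[N+:8](/C)[O-:1].CC[C:4]#[CH:2]>>CC[C:4]1=[CH:2][O:1][N:8](C)[C@@H:6]1C(C)=O`. C6 carries an acetyl group and one hydrogen. N8 bears a methyl group and O1, with the positive formal charge on N8 and the negative one on O1. On the alkyne, C2 carries one hydrogen and C4 carries the ethyl group.

As drawn, from left to right, this step is a 1,3-dipolar cycloaddition of a nitrone to an alkyne.

Which bonds change as drawn? The new bond C6-C4 forms, and the new bond O1-C2 forms. C6-N8 drops to a single bond, and C4-C2 drops to a double bond. The product holds a ring of five atoms.

How high should the barrier be? The forecaster reasoned that the acetyl group on C6 would make the nitrone electron-poor. The forecaster judged that joining C6 to the substituted carbon C4 would carry an electronic penalty. The forecaster expected a further small penalty from the ethyl and acetyl groups on adjacent ring carbons. And the whole step? The forecaster reasoned that two new bonds gained from an alkyne would make the step downhill.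

Now you can turn to the calculation. For the numbers that come, unless the sentence names something else, read every energy as electronic energy at ωB97M-V/def2-TZVP on geometries from B3LYP-D3(BJ)/def2-SVP in the gas phase and every barrier as measured from the separated molecules. The calculation gives a 12.9 kcal/mol barrier in electronic energy above the separated molecules at ωB97M-V/def2-TZVP//B3LYP-D3(BJ)/def2-SVP in the gas phase. The blind forecast of 18.0 kcal/mol for the barrier in electronic energy above the separated molecules at ωB97M-V/def2-TZVP//B3LYP-D3(BJ)/def2-SVP in the gas phase lies 5.1 kcal/mol over the calculated value.

But from where do you count? The minimum at the reactant end of the path is a starting point of its own, and from there you read a 19.3 kcal/mol barrier in electronic energy above the complex of the two partners at ωB97M-V/def2-TZVP//B3LYP-D3(BJ)/def2-SVP in the gas phase. Counted from the complex of the two partners the barrier in electronic energy at B3LYP-D3(BJ)/def2-SVP in the gas phase is 8.2 kcal/mol higher than counted from the separated molecules. One caution: in a basis of this size each partner borrows the other's basis functions once the two are close, which lowers the complex and the transition state by a few kcal/mol against the separated molecules (basis-set superposition).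

What happens if you keep the structures and change the level? Keeping the structures of the saddle point and of the minima on both sides as B3LYP-D3(BJ)/def2-SVP gave them, the barrier in electronic energy above the separated molecules in the gas phase is 8.6 kcal/mol at B3LYP-D3(BJ)/def2-SVP, 14.0 kcal/mol at ωB97X-D/6-311+G(d,p), 11.0 kcal/mol at ωB97X-D/def2-SVP, 15.7 kcal/mol at ωB97X-D/def2-TZVP and 12.9 kcal/mol at ωB97M-V/def2-TZVP. How far does each new level move from the one that made the geometries? Set against B3LYP-D3(BJ)/def2-SVP, ωB97X-D/def2-SVP//B3LYP-D3(BJ)/def2-SVP raises the barrier, counted from the separated molecules, by 2.4 kcal/mol; both barriers are in electronic energy in the gas phase. Next, set against B3LYP-D3(BJ)/def2-SVP, ωB97X-D/6-311+G(d,p)//B3LYP-D3(BJ)/def2-SVP raises the barrier, counted from the separated molecules, by 5.4 kcal/mol; both barriers are in electronic energy in the gas phase. Finally, set against B3LYP-D3(BJ)/def2-SVP, ωB97X-D/def2-TZVP//B3LYP-D3(BJ)/def2-SVP raises the barrier, counted from the separated molecules, by 7.1 kcal/mol; both barriers are in electronic energy in the gas phase.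

And what if you surround the molecules with a continuum? Take the first medium with its two models. The barrier, counted from the separated molecules, rises by 2.3 kcal/mol on the way from the gas phase into a conductor-like polarizable continuum model of toluene, at B3LYP-D3(BJ)/def2-SVP, in electronic energy. With the second model, the barrier, counted from the separated molecules, rises by 2.7 kcal/mol on the way from the gas phase into the SMD (solvation model based on density) continuum model of toluene, at B3LYP-D3(BJ)/def2-SVP, in electronic energy. Now take the other medium. The barrier, counted from the separated molecules, rises by 4.2 kcal/mol on the way from the gas phase into a conductor-like polarizable continuum model of acetonitrile, at B3LYP-D3(BJ)/def2-SVP, in electronic energy. Its second model completes the set: the barrier, counted from the separated molecules, rises by 4.3 kcal/mol on the way from the gas phase into the SMD (solvation model based on density) continuum model of acetonitrile, at B3LYP-D3(BJ)/def2-SVP, in electronic energy.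

Where does the step lead? The path has a -38.4 kcal/mol reaction energy in electronic energy between the minima at the two ends of the path at B3LYP-D3(BJ)/def2-SVP in the gas phase. The calculation finds a -42.4 kcal/mol reaction energy in electronic energy between the minima at the two ends of the path at ωB97M-V/def2-TZVP//B3LYP-D3(BJ)/def2-SVP in the gas phase. The step shows a -48.7 kcal/mol reaction energy in electronic energy between the separate, relaxed molecules of the two sides at ωB97M-V/def2-TZVP//B3LYP-D3(BJ)/def2-SVP in the gas phase. The blind forecast of -40.0 kcal/mol for the reaction energy in electronic energy between the separate, relaxed molecules of the two sides at ωB97M-V/def2-TZVP//B3LYP-D3(BJ)/def2-SVP in the gas phase lies 8.7 kcal/mol over the calculated value.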